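The bonds to be made and broken are named by atom labels in the reaction as drawn: `COC(=O)[C:3]#[N+:7][S-:2].O=S(=O)(c1ccc(Cl)cc1)[C:5]#[N:9]>>COC(=O)[c:3]1[n:7][s:2][c:5](S(=O)(=O)c2ccc(Cl)cc2)[n:9]1`. As drawn, from left to right, this step is a 1,3-dipolar cycloaddition of a nitrile sulfide to a cyano group. Two bonds have to be made, C3-N9 and S2-C5, and the drawing marks none for outright breaking. One partner, `COC(=O)[C:3]#[N+:7][S-:2]`, holds a chain of three atoms: C3, N7 and S2. C3 is triply bonded to N7, which carries the formal positive charge, and S2 at the end of the chain carries the formal negative charge. C3 also bears a methyl ester group, joined through its carbonyl carbon. The other partner, `[N:9]#[C:5]S(=O)(=O)c1ccc(Cl)cc1`, is a sulfonyl cyanide. Its cyano group consists of C5 triply bonded to N9, and C5 is attached directly to the sulfur of a sulfonyl group. That sulfur bears two oxygens and a phenyl ring with a chlorine para to the sulfur. N9 is terminal and carries no substituent. Each new bond joins an atom of the chain to an atom of the cyano group: C3 to N9, and S2 to C5. The product, `COC(=O)[c:3]1[n:7][s:2][c:5](S(=O)(=O)c2ccc(Cl)cc2)[n:9]1`, is one neutral molecule with a ring of five atoms, in the order C3, N7, S2, C5, N9. C3-N7 and N9-C5, triple bonds on the left, are ring bonds on the right. The formal charges on N7 and S2 are absent from the product as drawn. Of the five ring atoms, the two carbons alone carry a substituent outside the ring. The drawing shows no by-product. The energies are electronic, in the gas phase; one set of geometries, optimised at B3LYP-D3(BJ)/def2-SVP, serves both levels; reaction energies are differences between the separate, relaxed molecules of the two sides. The reaction energy of this step is -64.0 kcal/mol at M06-2X/def2-TZVP, -68.8 kcal/mol at ωB97M-V/def2-TZVP: the reaction energy shifts by -4.8 kcal/mol. In this class, with 68 steps counted, the median shift is -5.0 kcal/mol, with eight of ten between -5.7 kcal/mol and -4.2 kcal/mol; this step is among those counted and lies inside that span. On a further step of the class, its reaction energy at M06-2X/def2-TZVP less 5.0 kcal/mol stands for the one at ωB97M-V/def2-TZVP; 0.8 kcal/mol is the margin, that span's farthest reach from its median; that margin is on the change of level alone. Worked on this step, -64.0 kcal/mol less 5.0 kcal/mol makes -69.0 kcal/mol, against -68.8 kcal/mol at ωB97M-V/def2-TZVP, 0.2 kcal/mol away, inside the margin; if the 5.0 kcal/mol is left out, the gap comes to 4.8 kcal/mol.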